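In `[CH2:8]=[CH:9][C@H:4]([O:7][C:6]#[N:1])c1ccc(Br)cc1` the carbon C4 bears one hydrogen, a bromophenyl ring with its bromine para to C4, the oxygen O7 and a vinyl group made of C9 and the terminal methylene carbon C8. O7 carries the cyano group, in which C6 is triple-bonded to N1. The step as drawn is `Brc1ccc([C@H:4]([CH:9]=[CH2:8])[O:7][C:6]#[N:1])cc1>>Brc1ccc(/[CH:4]=[CH:9]\[CH2:8][N:1]=[C:6]=[O:7])cc1`. The step drawn here, read from left to right, is a [3,3]-sigmatropic rearrangement of an allylic cyanate or thiocyanate to an isocyanate or isothiocyanate. The chain N1, C6, O7, C4, C9, C8 links the two atoms that become bonded, and C4 is the stereocentre of the reactant. The new bond N1-C8 forms and O7-C4 breaks. Within the chain, C9-C8 drops to a single bond and C4-C9 rises to a double bond. N1-C6 drops to a double bond and C6-O7 rises to a double bond. New in `[O:7]=[C:6]=[N:1][CH2:8]/[CH:9]=[CH:4]\c1ccc(Br)cc1` are the isocyanate group on C8, now a methylene carbon bearing N1, and the alkene at C4, where the aryl ring and C8 are drawn cis and C4 keeps one hydrogen. Geometries from B3LYP-D3(BJ)/def2-SVP; on them electronic energies in the gas phase, barriers from the reactant at its lowest located minimum. 11.8 kcal/mol at B3LYP-D3(BJ)/def2-SVP, 10.0 kcal/mol at B3LYP-D3(BJ)/def2-TZVP: this step's barrier moves by -1.8 kcal/mol between the two. Over 171 steps of the class, computed alike, that change has a median of -2.1 kcal/mol; its middle eight tenths run from -2.6 kcal/mol to +0.4 kcal/mol: this step lies inside that span. The class moves by -2.1 kcal/mol in the median, by less than its allowance; on a single step the median may help or not; for a next step computed alike expect the barrier at B3LYP-D3(BJ)/def2-TZVP within 2.5 kcal/mol of its barrier at B3LYP-D3(BJ)/def2-SVP plus the class's median: eight of ten or more of the counted steps lay inside. Two distances for this step: 1.8 kcal/mol between its barriers at B3LYP-D3(BJ)/def2-SVP and at B3LYP-D3(BJ)/def2-TZVP as they stand, 0.3 kcal/mol once the median is added (9.7 kcal/mol): the latter is within the allowance. This step is one of the 171 steps counted.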